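The question is how high the barrier is for `c1c2c(ccc1)n(C)c(C)c2CNC(=O)/[CH:6]=[CH:8]/c1cc(OC)c(OC)c(OC)c1.[CH:5]1[CH:2]=[CH:9]C[CH:4]=1>>C1[C@H:9]2[CH:2]=[CH:5][C@@H:4]1[C@@H:6]([C@H:8]2c1cc(OC)c(c(c1)OC)OC)C(=O)NCc1c2ccccc2n(C)c1C`, and how long the forming bonds C8-C9 and C6-C4 are at the transition state.

The forecaster's first thought on seeing the structures was that the alkene of the substrate would be only moderately activated. It reasoned that the amide would be a weak acceptor because the nitrogen lone pair would feed the carbonyl. It expected the trimethoxyphenyl ring to donate into the alkene and raise the acceptor orbital. The forecaster thought that conjugation with that ring would be partly given up on reaction. It assumed that the aryl group at C8 would add further demand on space. The forecaster inferred that this alkene should react more slowly than a simple acrylic amide. Against this, the forecaster argued that the barrier would carry no entropy penalty, and it thought that dispersion between the diene and the large aryl and indolyl groups should stabilise the transition state. The forecaster concluded that these opposing effects should fix a single figure for the barrier.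

For the geometry, the forecaster reasoned that the carbonyl would polarise the alkene and make C8 the electrophilic end. It expected this to favour the C8-C9 bond. The forecaster argued that the aryl group at C8 should oppose this and favour progress at C6. It concluded that these effects would largely cancel, and it expected only a mild imbalance between the two forming bonds. It expected C8-C9 to be the shorter of them at the saddle point, and it expected C6-C4 to be the longer.

The reaction is a Diels-Alder reaction.

The structures show what must change. The aryl group stands on C8 and the amide carbonyl on C6. Two bonds form, C8-C9 and C6-C4. C8-C6, the alkene bond of the substrate, falls to a single bond. C9-C2 and C5-C4, the ring double bonds of the cyclopentadiene, each drop to a single bond, and C2-C5 rises to a double bond. In the product, C4 and C9 remain joined through the methylene carbon of the cyclopentadiene.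

The neural network potential OrbMol v2 produced coordinates and energies. The potential was trained to match ωB97M-V/def2-TZVPD. A small network taught on related steps at the potential's target DFT level corrected geometries and energies alike. Barriers count from the separate molecules, as gas-phase electronic energy.

This step has a 13.9 kcal/mol barrier. The blind forecast of 17.0 kcal/mol for the barrier ended up 3.1 kcal/mol too high. For the step as a whole, the computation finds a -25.2 kcal/mol reaction energy, between the isolated, relaxed molecules of both sides. A single initial conformer stands behind the barrier.

Now the bonds. Charges and Wiberg bond orders were computed with GFN2-xTB. The two new single bonds appear with C8-C9 of length 1.57 Å at the product end and C6-C4 at 1.57 Å at the product end of the path.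

The saddle point carries a C8-C9 bond order of 0.35 in the transition structure and a C6-C4 bond order of 0.31. The alkene bond of the substrate stands with a C8-C6 bond order of 1.42. The ring of the cyclopentadiene has a C9-C2 bond order of 1.45, a C2-C5 bond order of 1.41 and a C5-C4 bond order of 1.46. Between the two partners, the substrate has taken up electron density at the saddle point, and the cyclopentadiene has given up electron density at the saddle point.

What remains is the two distances. The optimised structure has C8-C9 of length 2.14 Å in the transition state. The forecast of 2.20 Å for C8-C9 proved 0.06 Å too long. The second forming bond comes out with C6-C4 at 2.23 Å in the transition structure. The guess of 2.29 Å for C6-C4 turned out 0.06 Å too long. The carbonyl group on the alkene lies under the diene (endo), and the other approach is not told here.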